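On seeing `CC[N+:4](=[CH2:1])[O-:7].FC(F)[C:2]1=[CH:6]CCC1>>CC[N:4]1[CH2:1][C@H:6]2CCC[C@@:2]2(C(F)F)[O:7]1`, the forecaster reasoned that the two ends of the double bond between C2 and C6 would not behave alike. As drawn, from left to right, this step is a 1,3-dipolar cycloaddition of a nitrone to an alkene. The group on the reacting carbon of the ring sits under the dipole's middle atom, and the ring that holds the reacting double bond points away from that atom. Partner A is `[CH2:1]=[N+:4]([O-:7])CC`, which bears C1, N4 and O7, and partner B is `FC(F)[C:2]1=[CH:6]CCC1`, which bears C2 and C6.

In partner A the methylene carbon C1 is doubly bonded to N4, which also bears the ethyl group and the oxygen O7. N4 carries the formal positive charge and O7 the formal negative one. In partner B a ring of five carbons holds the double bond between C2 and C6. C2 carries the difluoromethyl group, and C6 carries a hydrogen. Two bonds form, C1-C6 and O7-C2, while C1-N4 and C6-C2 each drop to a single bond. A new five-membered ring closes through C1, N4, O7, C2 and C6. The product holds two five-membered rings that share C6-C2, and C2 ends up with four neighbours other than hydrogen.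

The forecaster argued that the difluoromethyl group would pull electron density from C2 by induction, and it reasoned that C6 would then be the more nucleophilic end toward C1, probably mistakenly, since such a group usually makes the far carbon the more electrophilic end. It expected C1-C6 to run ahead of O7-C2 at the transition state, with C1-C6 the shorter of the two forming bonds and O7-C2 the longer. The forecaster judged that the new bond at C2 would add some cost, since that carbon would become quaternary. On the barrier, the forecaster reasoned that a simple cycloalkene with one weakly withdrawing group would gain no strong activation from its frontier orbitals. It thought that the small partner A would help, and it reasoned that the substitution at C2 would push the barrier up. The forecaster pictured both forming bonds still above their final lengths and both double bonds clearly engaged, and it concluded that the transition state would be central.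

The calculation locates a saddle point with a single imaginary frequency of 368i cm-1. The reacting atoms form a ring of five atoms there, and the first thing to read from it is the distance across each forming bond. The optimised structure has C1-C6 measuring 2.17 Å at the transition state. The forecast of 2.15 Å for C1-C6 came out 0.02 Å too short, which counts as a hit. At the oxygen end it shows O7-C2 measuring 2.15 Å. The forecast of 2.35 Å for O7-C2 came out 0.20 Å too long. For comparison, the closed ring has C1-C6 measuring 1.55 Å at the product end of the path and O7-C2 measuring 1.44 Å. The motion at the saddle point divides between the two forming bonds. Of the stretching of the two forming bonds in the imaginary mode, C1-C6 makes up 67%.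

Bond orders come next. The bond orders are of Wiberg's kind, in the IAO basis and the charges are IAO charges, at B3LYP-D3(BJ)/def2-SVP. The two forming bonds show a bond order of 0.40 for C1-C6 at the transition state and a bond order of 0.30 for O7-C2. Within the partners the structure carries a bond order of 1.37 for C1-N4, a bond order of 1.46 for C6-C2 and a bond order of 1.22 for N4-O7. Along the path the bonds change in one stage. C1-C6 stands at 40% of its change in bond order at the transition state, and O7-C2 stands at 31% of its change in bond order. The two forming bonds have made 36% of their change in bond order on average, with a synchronicity of 0.88 at the transition state. The blind forecast that the transition state would be central does not hold: this is an early transition state.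

The energy of the step comes last. Energies are given in electronic energy at ωB97M-V/def2-TZVP//B3LYP-D3(BJ)/def2-SVP in the gas phase and a barrier is counted from the complex of the two partners, unless something else is named. The whole step carries a -31.3 kcal/mol reaction energy at ωB97M-V/def2-TZVP//B3LYP-D3(BJ)/def2-SVP in the gas phase, in electronic energy, between the minima at the two ends of the path. The frontier orbitals of the partners can be read next. Partner A has the HOMO of partner A at -6.0 eV at B3LYP-D3(BJ)/def2-SVP and the LUMO of partner A at -0.6 eV at B3LYP-D3(BJ)/def2-SVP. Partner B has the HOMO of partner B at -7.0 eV at B3LYP-D3(BJ)/def2-SVP and the LUMO of partner B at -0.1 eV at B3LYP-D3(BJ)/def2-SVP. Across the pair, the gap from the HOMO of partner A to the LUMO of partner B at B3LYP-D3(BJ)/def2-SVP, 5.9 eV, is smaller than the gap from the HOMO of partner B to the LUMO of partner A at B3LYP-D3(BJ)/def2-SVP, 6.4 eV. Deforming the partners carries its own price, and the electronic distortion energy of partner A at B3LYP-D3(BJ)/def2-SVP in the gas phase, 15.1 kcal/mol, is larger than that of partner B, 9.7 kcal/mol. Against that cost stands an electronic interaction energy of -21.4 kcal/mol between the two distorted partners at the transition state at B3LYP-D3(BJ)/def2-SVP in the gas phase. The 15.1 kcal/mol of electronic energy to distort partner A, the 9.7 kcal/mol of electronic energy to distort partner B and the electronic interaction energy of -21.4 kcal/mol between them add up to the barrier of 3.4 kcal/mol in electronic energy above the separated molecules at B3LYP-D3(BJ)/def2-SVP in the gas phase. Counted from the complex, the step has a 12.0 kcal/mol barrier at B3LYP-D3(BJ)/def2-SVP in the gas phase, in electronic energy, above the complex of the two partners. One caution: in a basis of this size each partner borrows the other's basis functions once the two are close, which lowers the complex and the transition state by a few kcal/mol against the separated molecules (basis-set superposition). Two continuum media come next. Going from the gas phase to the SMD (solvation model based on density) continuum model of toluene at B3LYP-D3(BJ)/def2-SVP, in electronic energy, raises the barrier, counted from the separated molecules, by 2.3 kcal/mol, and going from the gas phase to the SMD (solvation model based on density) continuum model of acetonitrile at B3LYP-D3(BJ)/def2-SVP, in electronic energy, raises the barrier, counted from the separated molecules, by 3.5 kcal/mol. The climb that remains to be named is a 15.5 kcal/mol barrier at ωB97M-V/def2-TZVP//B3LYP-D3(BJ)/def2-SVP in the gas phase, in electronic energy, above the complex of the two partners. The blind forecast of 18.0 kcal/mol for the barrier in electronic energy above the complex of the two partners at ωB97M-V/def2-TZVP//B3LYP-D3(BJ)/def2-SVP in the gas phase came out 2.5 kcal/mol too high.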